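How much does the barrier of this step depend on the level of theory we choose?

Let us begin with the drawing, because everything starts there: `C=C(C)[N+:6](C)([C-:3](C)C)[CH3:1]>>C=C(C)[N:6](C)[C:3](C)(C)[CH3:1]`. Look at N6 in the reactant. It carries a formal positive charge and has four carbon groups attached: the methyl group C1, a further methyl group, an isopropenyl group and C3. Now look next door at C3, which carries a formal negative charge and has two methyl groups of its own. In the product, both formal charges are gone. N6 still holds the isopropenyl group and the further methyl group, while C3 now holds three methyl groups, one of them C1. So the drawing tells us which bonds change: the C1-N6 bond breaks and the C3-C1 bond forms. The methyl group C1 passes from N6 to the neighbouring C3.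

The saddle point and the minima on both sides were optimised at B3LYP-D3(BJ)/def2-SVP, in gas phase. Every other level we will meet is a single point on those geometries. That leaves three questions for you to keep in mind. How high is the barrier at the level of the geometry? What do the other levels give? And how large is the shift?

We need one convention before any energy: barriers are counted from the minimum at the reactant end of the path; unless something else is named they are given in electronic energy, in the gas phase, at B3LYP-D3(BJ)/def2-SVP. For this methyl transfer, the calculation finds a barrier in electronic energy above the minimum at the reactant end of the path at B3LYP-D3(BJ)/def2-SVP in the gas phase that comes to 40.4 kcal/mol. The step as a whole comes out with a reaction energy of -71.3 kcal/mol in electronic energy between the minima at the two ends of the path at B3LYP-D3(BJ)/def2-SVP in the gas phase.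

Now for the other levels, one at a time. Take first the level whose name shows the same basis set as the geometry's level. Its answer for the step is a barrier in electronic energy above the minimum at the reactant end of the path at B3LYP/def2-SVP//B3LYP-D3(BJ)/def2-SVP in the gas phase that comes to 39.3 kcal/mol. The two ends of the path are then separated by a reaction energy of -73.4 kcal/mol in electronic energy between the minima at the two ends of the path at B3LYP/def2-SVP//B3LYP-D3(BJ)/def2-SVP in the gas phase.

The remaining level has a different functional and a different basis set in its name. For the same methyl transfer, the computed result is a barrier in electronic energy above the minimum at the reactant end of the path at ωB97M-V/def2-TZVP//B3LYP-D3(BJ)/def2-SVP in the gas phase that comes to 44.3 kcal/mol. The two ends of the path come out with a reaction energy of -70.5 kcal/mol in electronic energy between the minima at the two ends of the path at ωB97M-V/def2-TZVP//B3LYP-D3(BJ)/def2-SVP in the gas phase. That brings us to your question of the shift: set against B3LYP-D3(BJ)/def2-SVP, ωB97M-V/def2-TZVP//B3LYP-D3(BJ)/def2-SVP raises the barrier, counted from the minimum at the reactant end of the path, by 3.9 kcal/mol, both in electronic energy in the gas phase.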